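The 3,5-difluorophenyl member is drawn as `C[C@H:9]1[CH:4]=[C:1](c2cc(F)cc(F)c2)[CH2:7][C:6](=O)[O:8]1>>C/[CH:9]=[CH:4]\[C:1](c1cc(F)cc(F)c1)=[CH2:7].O=[C:6]=[O:8]`, and the fluoro member as `C[C@@H:9]1[CH:4]=[C:1](F)[CH2:7][C:6](=O)[O:8]1>>C/[CH:9]=[CH:4]\[C:1](F)=[CH2:7].O=[C:6]=[O:8]`.

The two reactions shown share their class: either one, taken from left to right as drawn, is a retro-hetero-Diels-Alder loss of carbon dioxide from a 3,6-dihydro-2-pyranone to a diene.

The group on C1 is what I swap between these two: a 3,5-difluorophenyl ring in the 3,5-difluorophenyl member, a fluorine atom in the fluoro member. On the left of each arrow sits one molecule, a six-membered ring built from C9, C4, C1, C7, C6 and O8. C9 carries a methyl group and is bonded to the ring oxygen O8. C4 and C1 share the ring's carbon-carbon double bond. C7 is a methylene group between C1 and the carbonyl carbon C6, and C6 closes back on O8. On the right of each arrow stand two molecules: an open-chain diene, running from the methyl group through C9, C4 and C1 to a methylene end at C7, and carbon dioxide, which holds C6 and O8. Two bonds of the ring are gone on the right: C7-C6 breaks and C9-O8 breaks. C7-C1 rises to a double bond, and so does C4-C9. O8-C6 rises to a double bond in the carbon dioxide. C1-C4 drops to a single bond.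

The changed group sits on C1 on both sides, and C1 is itself an atom whose bonds change. On the left, C1 is a ring carbon of the double bond; on the right, it is an inner carbon of the diene. C7, one end of the C7-C6 bond that breaks, is its neighbour on both sides. In the fluoro member the fluorine atom is bonded straight to C1. In the 3,5-difluorophenyl member a carbon of the aryl ring is bonded to C1, and the two fluorine atoms stand further off on that ring.

Which member has the lower, that is the more negative, reaction energy is said only for differences above 1.0 kcal/mol; for both members the reaction energy is taken between the separate, relaxed molecules of the two sides, right-hand side less left-hand side; reactants and products keep the structures optimised at B3LYP-D3(BJ)/def2-SVP, at whichever level their energy is computed; what is compared throughout is the electronic reaction energy in the gas phase.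

The 3,5-difluorophenyl member has a reaction energy of 3.3 kcal/mol at B3LYP/def2-SVP, the fluoro member one of -2.1 kcal/mol: a difference of 5.4 kcal/mol, and the fluoro member lies lower.

At B3LYP-D3(BJ)/def2-SVP the reaction energy of the 3,5-difluorophenyl member is 6.5 kcal/mol and that of the fluoro member 2.5 kcal/mol: the fluoro member is lower in reaction energy by 4.0 kcal/mol.

The difference, the fluoro member's reaction energy less the 3,5-difluorophenyl member's, is itself a reaction energy: that of a formal exchange, the fluoro member's reaction run forwards and the 3,5-difluorophenyl member's run backwards.

The step from B3LYP/def2-SVP to B3LYP-D3(BJ)/def2-SVP changes the reaction energy of the 3,5-difluorophenyl member by +3.2 kcal/mol and that of the fluoro member by +4.6 kcal/mol; the difference reads -5.4 kcal/mol at B3LYP/def2-SVP and -4.0 kcal/mol at B3LYP-D3(BJ)/def2-SVP and so changes by 1.4 kcal/mol.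

The count for this class covers 387 pairs built from 306 reactions: by size, reaction energies shift by 4.5 kcal/mol in the median and differences change by 0.4 kcal/mol; eight in ten differences change by no more than 0.9 kcal/mol; a lower member can be named at B3LYP/def2-SVP in 276 pairs: at B3LYP-D3(BJ)/def2-SVP the same member is lower in 258, the other in none, and the call is too close in 18; this pair was itself counted.

On a further pair from this class, take the difference at B3LYP-D3(BJ)/def2-SVP to be its value at B3LYP/def2-SVP: within 0.9 kcal/mol of that value eight times out of ten; the lower member stays the lower in 258 of 276 pairs that can be ranked; one reaction energy alone shifts by 4.5 kcal/mol in the median, at least double the 0.4 kcal/mol of a difference; the 0.9 kcal/mol reflects how the differences scatter, not how accurate either level is.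

This pair: a change of 1.4 kcal/mol in the difference, outside the 0.9 kcal/mol that covers eight pairs in ten; and the fluoro member keeps the lower reaction energy from B3LYP/def2-SVP to B3LYP-D3(BJ)/def2-SVP.

How often such an estimate holds was counted on some computed cases of the class; for further cases it may hold less often.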